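`COc1ccc(/[CH:8]=[CH:1]\[CH2:6][O:3][C:7]#[N:5])cc1>>COc1ccc([C@@H:8]([CH:1]=[CH2:6])[N:5]=[C:7]=[O:3])cc1`

`C1CCC(/[CH:8]=[CH:1]\[CH2:6][O:3][C:7]#[N:5])C1>>C1CCC([C@@H:8]([N:5]=[C:7]=[O:3])[CH:1]=[CH2:6])C1`

The two reactions shown share their class: either one, taken from left to right as drawn, is a [3,3]-sigmatropic rearrangement of an allylic cyanate or thiocyanate to an isocyanate or isothiocyanate.

The 4-methoxyphenyl member and the cyclopentyl member share one reacting framework. On the left-hand side of each stands an allylic cyanate: C8 is double-bonded to C1, C1 is bonded to the methylene carbon C6, C6 bears O3, and O3 bears the cyano group, in which C7 is triple-bonded to N5. On the right-hand side of each stands an allylic isocyanate: C8 bears N5, the atoms N5, C7 and O3 make up the isocyanate group, and C1 and C6 form a terminal vinyl group on C8. The right-hand side has the new bond N5-C8, and O3-C6 is gone from it. C1-C8 drops to a single bond, C6-C1 rises to a double bond, and C7-O3 rises to a double bond. N5-C7 is triple on the left-hand side and double on the right-hand side. The one group that is changed is the substituent on C8: a 4-methoxyphenyl ring in the 4-methoxyphenyl member, a cyclopentyl ring in the cyclopentyl member. It stands directly on an atom whose bonds change, on both sides: on the left-hand side C8 is an alkene carbon bearing it, and on the right-hand side C8 is a saturated carbon bearing it along with N5 and C1.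

The four numbers rest on the structures optimised in the gas phase; lower means further towards the negative; at 1.0 kcal/mol or less apart, two reaction energies are too close to call; neither the kind of energy nor the level changes: each number is an electronic reaction energy at B3LYP-D3(BJ)/def2-SVP; one definition serves both members: right-hand side less left-hand side, taken between the reactant and the product, each at its lowest located minimum.

In the gas phase the 4-methoxyphenyl member shows a reaction energy of -27.1 kcal/mol, the cyclopentyl member one of -30.2 kcal/mol; the two differ by 3.1 kcal/mol, with the cyclopentyl member the lower.

Taken in a conductor-like polarizable continuum model of acetonitrile, the reaction energy is -24.5 kcal/mol in the 4-methoxyphenyl member's case and -27.2 kcal/mol in the cyclopentyl member's: a difference of 2.7 kcal/mol, and the cyclopentyl member lies lower.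

Run the cyclopentyl member's reaction forwards and the 4-methoxyphenyl member's backwards, on paper: the energy of that exchange is the cyclopentyl member's reaction energy less the 4-methoxyphenyl member's.

From the gas phase to the conductor-like model of acetonitrile, +2.6 kcal/mol is the shift of the 4-methoxyphenyl member's reaction energy and +3.0 kcal/mol that of the cyclopentyl member's; the difference between the two changes by 0.4 kcal/mol, from -3.1 kcal/mol to -2.7 kcal/mol.

The count for this class covers 205 pairs built from 147 reactions: by size, reaction energies shift by 2.8 kcal/mol in the median and differences change by 0.5 kcal/mol; eight in ten differences change by no more than 1.0 kcal/mol; 151 pairs can be ranked in the gas phase, and in the conductor-like model of acetonitrile the ranking is unchanged in 136, reversed in none and lost, as too close, in 15; this pair is part of that count.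

For one more pair from the class, take the difference as it stands in the gas phase and use that value in the conductor-like model of acetonitrile: eight pairs out of ten stay within 1.0 kcal/mol; in 136 of the 151 ranked pairs the lower member stays the same; the 0.5 kcal/mol of a difference compares with 2.8 kcal/mol for a reaction energy on its own: at least double; the counts compare one setting with the other and give no verdict on the continuum model.

Held against that rule, this pair's difference changes by 0.4 kcal/mol, within the rule's 1.0 kcal/mol; the ranking is the same both times: the cyclopentyl member lies lower in the gas phase and in the conductor-like model of acetonitrile.

How often such an estimate holds was counted on some computed cases of the class; for further cases it may hold less often.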